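Look at the two molecules before you think of any energy. In `C[C:7]#[N+:8][O-:5]` the carbon C7 carries a methyl group and is drawn with a triple bond to N8, which bears the positive formal charge; O5, with the negative one, sits at the end. In `C=CCN1C(=O)[CH:1]=[CH:3]C1=O` the carbons C1 and C3 share a double bond inside a five-membered imide ring, and each has a carbonyl group as its neighbour. The ring nitrogen holds an allyl group, whose own double bond stays as drawn.

What has to happen? C7-C1 forms and O5-C3 forms. C7-N8 drops to a double bond and C1-C3 drops to a single bond. The product is `C=CCN1C(=O)[C@@H:1]2[C:7](C)=[N:8][O:5][C@@H:3]2C1=O`, and at the transition state the reacting atoms form a ring of five atoms.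

Now you ask: how high is the barrier? And does that question have one answer? Let us fix a convention: what follows is electronic energy at ωB97M-V/def2-TZVP on geometries from B3LYP-D3(BJ)/def2-SVP in the gas phase wherever nothing else is named, with each barrier counted from the separated molecules. For this saddle point the calculation finds a barrier of 7.5 kcal/mol in electronic energy above the separated molecules at ωB97M-V/def2-TZVP//B3LYP-D3(BJ)/def2-SVP in the gas phase.

Keep the saddle point and change only the kind of energy. What does zero-point energy do? With it you get a barrier of 8.4 kcal/mol in electronic energy with zero-point energy above the separated molecules at ωB97M-V/def2-TZVP//B3LYP-D3(BJ)/def2-SVP in the gas phase. The next kind is the enthalpy, which comes out as a barrier of 7.9 kcal/mol in enthalpy above the separated molecules at ωB97M-V/def2-TZVP//B3LYP-D3(BJ)/def2-SVP in the gas phase. And the free energy? There you read a barrier of 19.9 kcal/mol in free energy (harmonic, 1 atm) above the separated molecules at ωB97M-V/def2-TZVP//B3LYP-D3(BJ)/def2-SVP in the gas phase. As for the size of that step, going from electronic energy to free energy (harmonic, 1 atm) at B3LYP-D3(BJ)/def2-SVP in the gas phase raises the barrier, counted from the separated molecules, by 12.5 kcal/mol. Treat the low modes differently and the same saddle point has a barrier of 20.8 kcal/mol in free energy (low modes after Grimme, 1 atm) above the separated molecules at ωB97M-V/def2-TZVP//B3LYP-D3(BJ)/def2-SVP in the gas phase.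

One term needs a word. The standard state of a free energy for dissolved species is the agreed reference concentration of one mole per litre at which every species is counted. On that footing the computed value is a barrier of 18.0 kcal/mol in free energy (harmonic, 1 M) above the separated molecules at ωB97M-V/def2-TZVP//B3LYP-D3(BJ)/def2-SVP in the gas phase, and with the other treatment of low modes it is a barrier of 18.9 kcal/mol in free energy (low modes after Grimme, 1 M) above the separated molecules at ωB97M-V/def2-TZVP//B3LYP-D3(BJ)/def2-SVP in the gas phase.

Now hold the kind of energy and vary the level. What do the same geometries give elsewhere? Side by side, with the saddle point and the minima on both sides kept as optimised at B3LYP-D3(BJ)/def2-SVP, the barrier in electronic energy above the separated molecules in the gas phase comes to 2.6 kcal/mol at B3LYP-D3(BJ)/def2-SVP, 8.6 kcal/mol at B3LYP/6-31G(d), 10.8 kcal/mol at M06-2X/def2-TZVP, 5.2 kcal/mol at PBE0-D3(BJ)/def2-TZVP and 7.5 kcal/mol at ωB97M-V/def2-TZVP. Against the geometry's own level, in electronic energy in the gas phase, the change from B3LYP-D3(BJ)/def2-SVP to PBE0-D3(BJ)/def2-TZVP//B3LYP-D3(BJ)/def2-SVP raises the barrier, counted from the separated molecules, by 2.6 kcal/mol. Next, in electronic energy in the gas phase, the change from B3LYP-D3(BJ)/def2-SVP to B3LYP/6-31G(d)//B3LYP-D3(BJ)/def2-SVP raises the barrier, counted from the separated molecules, by 6.1 kcal/mol. Finally, in electronic energy in the gas phase, the change from B3LYP-D3(BJ)/def2-SVP to M06-2X/def2-TZVP//B3LYP-D3(BJ)/def2-SVP raises the barrier, counted from the separated molecules, by 8.3 kcal/mol.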